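Structures first, and the groups at the reacting atoms before anything else: `C/C(C1CCC1)=[C:4]1\[CH2:3][C:9](=O)[O:7]1>>CC(C1CCC1)=[C:4]=[O:7].O=[C:9]=[CH2:3]`. As drawn, from left to right, this step is a [2+2] cycloreversion of a 4-alkylidene beta-lactone to two ketenes. In the reactant, `C/C(=[C:4]1\[CH2:3][C:9](=O)[O:7]1)C1CCC1`, C4 carries no hydrogen: it holds a double bond out of the ring to an unlabelled alkylidene carbon, and that carbon bears a methyl group and a cyclobutyl ring. C3 is a methylene with two hydrogens, bonded to C4 on one side and to C9 on the other. C9 is the lactone carbonyl carbon, so besides C3 it bears the carbonyl oxygen, which has no label, and the ring oxygen O7. O7 is bonded to C9 and to C4, which makes it the ester oxygen of the lactone and also an oxygen on an alkene carbon. The lactone ring has four atoms: C4, C3, C9 and O7. The methyl group, the cyclobutyl ring and the double bond to the alkylidene carbon are untouched by the bond changes. Two bonds of the lactone ring break, C3-C4 and C9-O7. These two share no atom, so the ring opens into two fragments, one holding C3 and C9, the other C4 and O7. C3-C9 rises to a double bond, and O7-C4 rises to a double bond. C4 now bears two double bonds, one to O7 and one to the alkylidene carbon, in `CC(=C=O)C1CCC1`; C9 likewise bears two, one to C3 and one to its carbonyl oxygen, in `[CH2:3]=[C:9]=O`, where C3 is a methylene end. On geometries from B3LYP-D3(BJ)/def2-SVP throughout: electronic energies in the gas phase, with barriers from the reactant at its lowest located minimum. The barrier of this step: 51.4 kcal/mol at B3LYP-D3(BJ)/def2-SVP; 54.1 kcal/mol at ωB97M-V/def2-TZVP; the move, +2.7 kcal/mol. Its class, 55 steps computed alike, has a median of +2.0 kcal/mol for that change, with eight of ten from +0.8 kcal/mol to +3.6 kcal/mol: this step lies inside that span. Add the class's median to a barrier at B3LYP-D3(BJ)/def2-SVP: in eight of ten or more of these steps the sum lay within 1.6 kcal/mol of the barrier at ωB97M-V/def2-TZVP; on a next step of the class allow for as much. On this step itself 51.4 kcal/mol with the median added gives 53.4 kcal/mol, 0.7 kcal/mol from the 54.1 kcal/mol at ωB97M-V/def2-TZVP: within that allowance; with nothing added the two barriers lie 2.7 kcal/mol apart; this step is itself among the 55 steps counted.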